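In `CC(C)(C)/[C:4](C)=[S+:9]/[O-:1].FC(F)(F)[C:6]#[CH:5]>>CC(C)(C)[C@@:4]1(C)[S:9][O:1][C:6](C(F)(F)F)=[CH:5]1` the bonds to make are C4-C5 and O1-C6. Nothing in the drawing breaks outright: C4-S9 drops to a single bond, and C5-C6 goes from triple to double. The step drawn here, read from left to right, is a 1,3-dipolar cycloaddition of a sulfine (a thiocarbonyl oxide) to an alkyne.

Reading the partners: C4 carries a methyl and a tert-butyl group, S9 has the formal positive charge and O1 the formal negative one. On the alkyne, C6 bears the trifluoromethyl group and C5 keeps its hydrogen. So the sulfine carbon ends up bonded to the hydrogen-bearing carbon, and the oxygen to the carbon with the trifluoromethyl group. At the saddle point the reacting atoms form a ring of five atoms: C4, S9, O1, C6 and C5.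

Note to self: the saddle point and the minima on both sides were optimised at B3LYP-D3(BJ)/def2-SVP in the gas phase, and every other level below is a single point on those geometries. What does each level give for this saddle point? Which way does each one shift the barrier against the geometry's own level, and by how much? What becomes of the reaction energy on the same structures?

For the energies, the level is B3LYP-D3(BJ)/def2-SVP in the gas phase and the energies are given in electronic energy, unless something else is named; a barrier is counted from the separated molecules.

In the calculation, the geometry's own level has a 12.3 kcal/mol barrier in electronic energy above the separated molecules at B3LYP-D3(BJ)/def2-SVP in the gas phase. The first single point on those geometries carries a 20.7 kcal/mol barrier in electronic energy above the separated molecules at B3LYP/6-31G(d)//B3LYP-D3(BJ)/def2-SVP in the gas phase. The next single point holds a 20.6 kcal/mol barrier in electronic energy above the separated molecules at B3LYP-D3(BJ)/def2-TZVP//B3LYP-D3(BJ)/def2-SVP in the gas phase. A further one brings a 19.7 kcal/mol barrier in electronic energy above the separated molecules at PBE0-D3(BJ)/def2-TZVP//B3LYP-D3(BJ)/def2-SVP in the gas phase. The remaining one has a 17.0 kcal/mol barrier in electronic energy above the separated molecules at M06-2X/6-311+G(d,p)//B3LYP-D3(BJ)/def2-SVP in the gas phase.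

Now the reaction energies, level by level in the same order. The geometry's own level has a reaction energy of -64.4 kcal/mol in electronic energy between the separate, relaxed molecules of the two sides at B3LYP-D3(BJ)/def2-SVP in the gas phase. The first single point carries a reaction energy of -54.5 kcal/mol in electronic energy between the separate, relaxed molecules of the two sides at B3LYP/6-31G(d)//B3LYP-D3(BJ)/def2-SVP in the gas phase. The next one holds a reaction energy of -45.8 kcal/mol in electronic energy between the separate, relaxed molecules of the two sides at B3LYP-D3(BJ)/def2-TZVP//B3LYP-D3(BJ)/def2-SVP in the gas phase. A further one brings a reaction energy of -54.4 kcal/mol in electronic energy between the separate, relaxed molecules of the two sides at PBE0-D3(BJ)/def2-TZVP//B3LYP-D3(BJ)/def2-SVP in the gas phase. The remaining one has a reaction energy of -62.3 kcal/mol in electronic energy between the separate, relaxed molecules of the two sides at M06-2X/6-311+G(d,p)//B3LYP-D3(BJ)/def2-SVP in the gas phase.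

Back to the saddle point, for the shifts, again in that order. For the first single point, set against B3LYP-D3(BJ)/def2-SVP, B3LYP/6-31G(d)//B3LYP-D3(BJ)/def2-SVP raises the barrier, counted from the separated molecules, by 8.3 kcal/mol, both in electronic energy in the gas phase. For the next, set against B3LYP-D3(BJ)/def2-SVP, B3LYP-D3(BJ)/def2-TZVP//B3LYP-D3(BJ)/def2-SVP raises the barrier, counted from the separated molecules, by 8.3 kcal/mol, both in electronic energy in the gas phase. For the one after it, set against B3LYP-D3(BJ)/def2-SVP, PBE0-D3(BJ)/def2-TZVP//B3LYP-D3(BJ)/def2-SVP raises the barrier, counted from the separated molecules, by 7.3 kcal/mol, both in electronic energy in the gas phase. And for the remaining one, set against B3LYP-D3(BJ)/def2-SVP, M06-2X/6-311+G(d,p)//B3LYP-D3(BJ)/def2-SVP raises the barrier, counted from the separated molecules, by 4.7 kcal/mol, both in electronic energy in the gas phase. Outside that comparison, ωB97M-V/def2-TZVP, which benchmarks usually find more accurate, gives this step a barrier of 21.9 kcal/mol and a reaction energy of -53.4 kcal/mol on the same geometries.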